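`N#[C:8][CH2:6]/[C:5](O)=[N:4]/O`

Let us start with what stays put on the board. In both reactions an oxime carbon C5 is doubly bonded to N4, which bears a hydroxy group, and C5 carries a methylene C6 that holds the cyano carbon C8. In both, the cyano group travels from carbon to nitrogen: C6-C8 breaks, N4-C8 forms, C6-C5 rises to a double bond and C5-N4 drops to a single bond. The reacting atoms N4, C5, C6 and C8 form a ring of four atoms at the transition state.

Now the one change. We draw the hydroxy member as `N#[C:8][CH2:6]/[C:5](O)=[N:4]/O>>N#[C:8][N:4](O)[C:5](O)=[CH2:6]` and the methyl member as `C/[C:5](=[N:4]\O)[CH2:6][C:8]#N>>C[C:5]([N:4](O)[C:8]#N)=[CH2:6]`. The group that varies sits on C5. C5 itself gets no new partner and gives none up, but it is bonded to both N4 and C6, the two atoms between which the cyano group moves.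

What do we want to know? How high is the barrier in each member? What happens at N4, the atom that receives C8? Where does each step end?

We need a convention for energies: what follows is electronic energy at ωB97M-V/def2-TZVP on geometries from B3LYP-D3(BJ)/def2-SVP in the gas phase wherever nothing else is named, with each barrier counted from the minimum at the reactant end of the path. In the calculation, going from the methyl member to the hydroxy member raises the barrier in electronic energy above the minimum at the reactant end of the path at ωB97M-V/def2-TZVP//B3LYP-D3(BJ)/def2-SVP in the gas phase by 3.9 kcal/mol, from 73.5 kcal/mol to 77.4 kcal/mol.

Next we go to the two transition states, and for that we fix our terms: charges are IAO charges and bond orders are Wiberg bond orders in the IAO basis, at B3LYP-D3(BJ)/def2-SVP. The varied group stands next to N4, and the bond to ask about at that atom is N4-C8; its counterpart on the other side of C5 is C6-C8. How far have these two bonds come, and what charge sits on the migrating carbon and on the methylene it leaves? The computed bond orders and charges say that the two members are about the same in the share of its change in bond order that N4-C8 has made, the share of its change in bond order that C6-C8 has made, the charge on C8 and the charge on C6, all at the transition state. As for the place of the saddle point on the path, the transition state is late in both members.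

That leaves the ends of the paths and N4 itself. For the products `[CH2:6]=[C:5](O)[N:4](O)[C:8]#N` and `[CH2:6]=[C:5](C)[N:4](O)[C:8]#N`, the reaction energy in electronic energy between the minima at the two ends of the path at ωB97M-V/def2-TZVP//B3LYP-D3(BJ)/def2-SVP in the gas phase for the methyl member, 24.1 kcal/mol, is lower than that for the hydroxy member, 31.7 kcal/mol. On the receiving nitrogen, the charge on N4 at the transition state of the hydroxy member, 0.02 e, is more negative than that at the transition state of the methyl member, 0.09 e.

Which charge on N4 goes with which barrier in this pair?

In this pair the lower barrier in electronic energy above the minimum at the reactant end of the path at ωB97M-V/def2-TZVP//B3LYP-D3(BJ)/def2-SVP in the gas phase goes with the more positive charge on N4 at the transition state.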